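`C[CH2:5][C:9](=[O:8])[NH:3][OH:1]>>C[CH3:5].[O+:8]#[C:9][NH:3][O-:1]`

As drawn, the reactant is a propanoyl group joined through an amide nitrogen to a hydroxyl group. The hydroxyl hydrogen goes over to the methylene carbon of the ethyl group, and that carbon leaves the carbonyl carbon: C5-H1 forms, O1-H1 breaks, C5-C9 breaks. The products are ethane and a fragment drawn with a formal positive oxygen and a formal negative oxygen.

For these two products, where the path ends, the product molecules lie side by side in one complex.

Reactant end of the path, transition state, product end: in that order, the named atoms' IAO charges, at B3LYP-D3(BJ)/def2-SVP, in e: O1 -0.43, -0.52, -0.54; H1 0.36, 0.22, 0.14; C5 -0.29, -0.41, -0.39; C9 0.43, 0.43, 0.51; O8 -0.46, -0.31, -0.23; N3 -0.19, -0.04, -0.01.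

H1 is the hydroxyl hydrogen and C5 the methylene carbon next to the carbonyl group; on the way to the transition state H1 and C5 have become more negative by 0.14 e and 0.12 e: the two largest such shifts among the named atoms.

O8 is the carbonyl oxygen, and N3 is the nitrogen that sits between the carbonyl carbon and the hydroxyl oxygen; the two largest shifts toward positive charge among the named atoms on the way to the transition state are O8's and N3's: 0.15 e and 0.15 e.

Most of the shift in charge on the named atoms is done by the transition state.

The Wiberg bond orders (IAO basis, at B3LYP-D3(BJ)/def2-SVP) of the bonds that change, again at the reactant end of the path, the transition state and the product end: C5-H1 0.00, 0.63, 0.94; O1-H1 0.86, 0.23, 0.02; C5-C9 0.97, 0.26, 0.00; C9-O8 1.75, 1.91, 2.06; N3-C9 1.14, 1.43, 1.52.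

A synchronicity of 1 would mean that the bonds that form or break (C5-H1, O1-H1 and C5-C9) have all gone through the same share of their change in bond order at the transition state; it is 0.96, and the bonds that only change their order are not counted in it.

The Wiberg orders of an atom's own changing bonds, summed at the reactant end of the path, then at the transition state, then at the product end: H1 (C5-H1 and O1-H1): 0.86, 0.86, 0.96, with a value at the transition state that is neither its lowest nor its highest by as much as 0.10; C5 (C5-H1 and C5-C9): 0.97, 0.89, 0.94, with less than 0.10 between the three.

For the passage of H1 from the hydroxyl oxygen to the ethyl group the calculation gives a 77.6 kcal/mol barrier in electronic energy above the minimum at the reactant end of the path at ωB97M-V/def2-TZVP//B3LYP-D3(BJ)/def2-SVP in the gas phase.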